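How far along its path does the saddle point of this step lie, and does the step go with the others of its class?

Let us take it slowly, from the structures. The ring of atoms in which the bonds change can be read off the reaction as drawn: `COC(=O)C[N-:2]/[N+:7](C)=[N:6]/C.FC(F)(F)[C:3]#[CH:8]>>COC(=O)C[N:2]1[N:7](C)[N:6](C)[C:3](C(F)(F)F)=[CH:8]1`. Follow the labels and you meet five reacting atoms, which form a ring of five at the saddle point: N2, N7, N6, C3 and C8, with C8 joining back to N2.

The step drawn here, read from left to right, is a 1,3-dipolar cycloaddition of an azimine to an alkyne.

Start with the azimine, `C/[N:6]=[N+:7](\C)[N-:2]CC(=O)OC`. Its three nitrogens stand in a chain: N2, N7, N6. N2, at one end, carries the formal negative charge, and N7, in the middle, carries the formal positive charge. N6, at the other end, is joined to N7 by a double bond. N7 and N6 each bear a methyl group. N2 bears a methylene group, and that methylene carbon is joined to the carbonyl carbon of a methyl ester.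

Now the alkyne, `[CH:8]#[C:3]C(F)(F)F`. Its triple bond joins C3 and C8. C3 bears the trifluoromethyl group, and C8 bears a hydrogen.

Next, put the two molecules end to end. The end nitrogens of the chain meet the two alkyne carbons: N6 meets C3, and N2 meets C8. Two bonds form: N6-C3 is a new bond, and N2-C8 is a new bond. No bond breaks as drawn. N6-N7 drops to a single bond. C3-C8, a triple bond in the alkyne, stands as a double bond in the product. N7-N2 is drawn as a single bond on both sides of the arrow.

The product is `COC(=O)C[N:2]1[CH:8]=[C:3](C(F)(F)F)[N:6](C)[N:7]1C`, a five-membered ring of three nitrogens and two carbons, with both formal charges gone. Every group stays on its atom: the methylene group with its ester on N2, a methyl group on each of N7 and N6, the trifluoromethyl group on C3, and the hydrogen on C8. In the ring, C3 with its trifluoromethyl group stands beside N6 with its methyl group, and C8 with its hydrogen stands beside N2 with its ester-bearing methylene group.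

At B3LYP-D3(BJ)/def2-SVP in the gas phase: electronic energies, counted from the complex of the two partners; a bond's progress is the share made of its change in Wiberg bond order between the path's two ends. The barrier comes to 15.1 kcal/mol, the reaction energy to -46.6 kcal/mol. The saddle point in numbers: N6-C3 2.18 Å (bond order 0.33) and N2-C8 2.09 Å (bond order 0.38).

There the two forming bonds have come 33% of their way on the mean; in its class, 158 steps computed alike, the median is 30% and eight of ten lie between 28% and 32%: this step lies at the upper edge of that span, within a point of its end. Of these steps the half with a reaction energy of -51.5 kcal/mol or under has its saddle points at a median of 29%, the other half at 30%: within a point of each other: in this class the two halves do not part; this step is of the less downhill half. Three classes, computed alike and ordered by their median reaction energies, each with that median and, behind it, the median of how far the bonds have come at its saddle points: this step's own class, 158 steps: -51.5 kcal/mol, 30%; 251 steps of the kind a [2+2] cycloaddition of two ketenes to a 4-alkylidene beta-lactone (the diketene type): -30.8 kcal/mol, 33%; 143 steps of the kind a [2+2] cycloreversion of a beta-lactone to a ketene and a carbonyl compound: +25.4 kcal/mol, 62%. In this step's class the bonds have come within 2 points of the class's median in eight of ten or more of the steps: so much to allow for on a next step of the class.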